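`CC(C)/[CH:2]=[S+:5]/[O-:1].C1CC1[CH:8]=[CH2:4]>>CC(C)[C@@H:2]1[S:5][O:1][C@H:8](C2CC2)[CH2:4]1`

`CC(C)/[CH:2]=[S+:5]/[O-:1].c1coc([CH:8]=[CH2:4])c1>>CC(C)[C@@H:2]1[S:5][O:1][C@H:8](c2ccco2)[CH2:4]1`

One class holds both reactions shown: taken from left to right as drawn, either one is a 1,3-dipolar cycloaddition of a sulfine (a thiocarbonyl oxide) to an alkene.

The single change between the two structures is the group on C8: a cyclopropyl group in the cyclopropyl member, a 2-furyl group in the 2-furyl member. The cyclopropyl group is joined through a carbon of its three-membered ring, the 2-furyl group through the ring carbon next to its ring oxygen. Two molecules stand on the left-hand side of each reaction. One is the same sulfine in both: C2 carries an isopropyl group and one hydrogen and is double-bonded to S5, and S5, drawn with a positive charge, carries O1, drawn with a negative charge. The other is an alkene with a double bond between C8 and the methylene end C4. One molecule stands on the right-hand side, a neutral five-membered ring running C2, S5, O1, C8, C4 and back to C2. Two bonds are new: C2-C4 and O1-C8. C2-S5 drops to a single bond, and C4-C8 drops to a single bond. On the left-hand side the changed group sits directly on C8, an alkene carbon whose bonds change; on the right-hand side it sits on that same atom, now a ring carbon bonded to O1 and C4.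

Which member has the lower, that is the more negative, reaction energy is said only for differences above 1.0 kcal/mol; the level B3LYP-D3(BJ)/def2-SVP and electronic energy are common to the four reaction energies; one definition serves both members: right-hand side less left-hand side, taken between the separate, relaxed molecules of the two sides; in the solvent model no structure is relaxed again: reactants and products stand as optimised in the gas phase.

In the gas phase the cyclopropyl member shows a reaction energy of -45.9 kcal/mol, the 2-furyl member one of -39.5 kcal/mol; the cyclopropyl member's reaction energy is the lower of the two, by 6.4 kcal/mol.

The reaction energies in a conductor-like polarizable continuum model of acetonitrile are -42.1 kcal/mol (the cyclopropyl member) and -36.0 kcal/mol (the 2-furyl member): a difference of 6.1 kcal/mol, and the cyclopropyl member lies lower.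

The difference, the 2-furyl member's reaction energy less the cyclopropyl member's, is what a formal exchange would cost or give: the 2-furyl member's reaction forwards together with the cyclopropyl member's backwards.

On going from the gas phase to the conductor-like model of acetonitrile the reaction energy of the cyclopropyl member shifts by +3.8 kcal/mol, the one of the 2-furyl member by +3.5 kcal/mol; the difference reads +6.4 kcal/mol in the gas phase and +6.1 kcal/mol in the conductor-like model of acetonitrile and so changes by 0.3 kcal/mol.

The count for this class covers 480 pairs built from 376 reactions: the median shift of a reaction energy is 3.4 kcal/mol in size, the median change of a difference 0.6 kcal/mol; eight in ten differences change by 1.1 kcal/mol or less; a lower member is named in the gas phase in 374 pairs; in the conductor-like model of acetonitrile that member stays lower in 338, gives way in none, and the call is too close in 36; this pair was itself counted.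

If a further pair from the class is to be judged, take the difference in the conductor-like model of acetonitrile to be its value in the gas phase: within 1.1 kcal/mol of that value eight times out of ten; of the 374 ranked pairs the ranking survives in 338; the 0.6 kcal/mol of a difference compares with 3.4 kcal/mol for a reaction energy on its own: at least double; the counts compare one setting with the other and give no verdict on the continuum model.

For this pair the rule is off by 0.3 kcal/mol, a miss within the 1.1 kcal/mol that covers eight pairs in ten; the cyclopropyl member stays the lower member, in the gas phase and in the conductor-like model of acetonitrile.

How often such an estimate holds was counted on some computed cases of the class; for further cases it may hold less often.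

The def2-SVP basis is too small for the bonds of oxidised sulfur. With the geometries unchanged, a better level, ωB97M-V/def2-TZVP, gives gas-phase reaction energies of -37.3 kcal/mol for the cyclopropyl member and -32.8 kcal/mol for the 2-furyl member.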